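Every bond to be made or changed in this step runs between labelled atoms of the reaction as drawn, `N[C:1](O)=[O:6].[H]/[N:2]=[CH:3]\O>>N[C:1]1(O)[O:6][CH:3](O)[NH:2]1`. The bonds that change in this step: a carbon-nitrogen bond forms, a carbon-oxygen bond forms, a carbon-nitrogen double bond becomes a single bond and a carbon-oxygen double bond becomes a single bond; the members of its class, steps that start from two molecules, drawn from a public data set and recomputed here, share this pattern. Membership goes by the changing bonds and by which of them share an atom, not by what else the molecules bear; the largest member has 9 non-hydrogen atoms. By label, C1-N2 and O6-C3 are the two bonds that form, while C1-O6 drops to a single bond and C3-N2 drops to a single bond. One molecule is carbamic acid: its carbon C1 bears an amino group, a hydroxyl group and the doubly bonded oxygen O6, and it carries no hydrogen. The partner is a one-carbon imine: N2 carries one hydrogen and is doubly bonded to C3, and C3 carries one hydrogen and a hydroxyl group. Each molecule brings one double bond, and the new links pair the carbon of each with the heteroatom of the other: C1 takes the nitrogen N2, and C3 takes the oxygen O6. At the saddle point the reacting atoms form a ring of four atoms. New in the product is a four-membered ring that runs from C1 to O6, C3 and N2 and back to C1. C1 now bears two nitrogens and two oxygens, C3 a hydrogen, a nitrogen and two oxygens, and N2 a hydrogen and two ring carbons. Geometries from B3LYP-D3(BJ)/def2-SVP; on them electronic energies in the gas phase, barriers from the separated molecules. Between B3LYP-D3(BJ)/def2-SVP and ωB97M-V/def2-TZVP this step's barrier moves by -0.4 kcal/mol: from 47.7 kcal/mol to 47.3 kcal/mol. Its class, 88 steps computed alike, has a median of +1.0 kcal/mol for that change, with eight of ten from -0.4 kcal/mol to +2.4 kcal/mol: this step lies at the lower edge of that span. Here the allowance outweighs the class's median move, +1.0 kcal/mol; what carries over to a next step computed alike is the barrier at B3LYP-D3(BJ)/def2-SVP plus the class's median, with an allowance of 1.4 kcal/mol, as an estimate of the barrier at ωB97M-V/def2-TZVP: of the steps counted, eight of ten or more bear that out. With nothing added this step's barriers at B3LYP-D3(BJ)/def2-SVP and at ωB97M-V/def2-TZVP lie 0.4 kcal/mol apart; adding the median gives 48.7 kcal/mol and leaves 1.4 kcal/mol: within the allowance; on this step the median added makes the miss larger, not smaller. This step is itself among the 88 steps counted.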